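Read the groups off the drawing before anything else: `COCc1cccc([C:4]#[N+:9][S-:7])c1.[CH:3]#[CH:8]>>COCc1cccc(-[c:4]2[n:9][s:7][cH:8][cH:3]2)c1`. C4 carries the benzene ring, and that ring has a methoxymethyl group at the meta position. N9 sits next to C4 and has the formal plus charge. S7 stands at the end of the chain and has the formal minus charge. On the acetylene, C3 and C8 carry one hydrogen each and nothing else. C4-C3 forms and S7-C8 forms. The product has a five-membered ring. In that ring C4 stands between C3 and N9, S7 is joined to N9 and C8, and the aryl group stays on C4.

The step drawn here, read from left to right, is a 1,3-dipolar cycloaddition of a nitrile sulfide to an alkyne.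

Although sulfur's size in fact helps it to stabilise a negative charge, the forecaster mistakenly reasoned that the large sulfur end would hold its negative charge poorly. It expected the nitrile sulfide to sit high in energy for that reason. The forecaster thought that bending it toward the saddle point should be cheap. Contact with acetylene should develop early on the way up. The reaction energy should be large and negative. Two pi bonds would be traded for two new sigma bonds, and the high-energy linear molecule would be used up.

How high is the climb, then, and what is it counted from? To fix the terms, barriers are counted from the separated molecules; unless something else is named they are given in electronic energy, in the gas phase, at ωB97M-V/def2-TZVP//B3LYP-D3(BJ)/def2-SVP. The calculation has a barrier of 10.2 kcal/mol in electronic energy above the separated molecules at ωB97M-V/def2-TZVP//B3LYP-D3(BJ)/def2-SVP in the gas phase. The blind forecast of 10.0 kcal/mol for the barrier in electronic energy above the separated molecules at ωB97M-V/def2-TZVP//B3LYP-D3(BJ)/def2-SVP in the gas phase came out 0.2 kcal/mol too low, which counts as a hit.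

The zero is a choice, though. For the same saddle point the calculation has a barrier of 16.1 kcal/mol in electronic energy above the complex of the two partners at ωB97M-V/def2-TZVP//B3LYP-D3(BJ)/def2-SVP in the gas phase. Now take the same two zeros once more, with the method of the geometry. Counted from the complex of the two partners the barrier in electronic energy at B3LYP-D3(BJ)/def2-SVP in the gas phase is 8.0 kcal/mol higher than counted from the separated molecules. Keep basis-set superposition in mind: with a double-zeta basis, partners that sit close use each other's basis functions, so the complex and the saddle point both come out a few kcal/mol too low relative to the separated molecules.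

Next, leave the structures alone and change the method. With the saddle point and the minima on both sides kept as optimised at B3LYP-D3(BJ)/def2-SVP, the barrier in electronic energy above the separated molecules in the gas phase comes to 6.3 kcal/mol at B3LYP-D3(BJ)/def2-SVP, 8.3 kcal/mol at B3LYP-D3(BJ)/def2-TZVP, 7.1 kcal/mol at PBE0-D3(BJ)/def2-TZVP, 9.8 kcal/mol at ωB97X-D/def2-SVP and 10.2 kcal/mol at ωB97M-V/def2-TZVP. Take the changes one at a time. With the larger basis, going from B3LYP-D3(BJ)/def2-SVP to B3LYP-D3(BJ)/def2-TZVP//B3LYP-D3(BJ)/def2-SVP, in electronic energy in the gas phase, raises the barrier, counted from the separated molecules, by 2.0 kcal/mol. A change of functional comes next, and going from B3LYP-D3(BJ)/def2-SVP to PBE0-D3(BJ)/def2-TZVP//B3LYP-D3(BJ)/def2-SVP, in electronic energy in the gas phase, moves the barrier, counted from the separated molecules, by 0.8 kcal/mol, which counts as about the same. One more comparison stays on the small basis: going from B3LYP-D3(BJ)/def2-SVP to ωB97X-D/def2-SVP//B3LYP-D3(BJ)/def2-SVP, in electronic energy in the gas phase, raises the barrier, counted from the separated molecules, by 3.5 kcal/mol.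

Where does the step lead? The calculation puts it at a -88.4 kcal/mol reaction energy in electronic energy between the separate, relaxed molecules of the two sides at ωB97M-V/def2-TZVP//B3LYP-D3(BJ)/def2-SVP in the gas phase. The blind forecast of -75.0 kcal/mol for the reaction energy in electronic energy between the separate, relaxed molecules of the two sides at ωB97M-V/def2-TZVP//B3LYP-D3(BJ)/def2-SVP in the gas phase came out 13.4 kcal/mol too high. The path itself ends with a -82.6 kcal/mol reaction energy in electronic energy between the minima at the two ends of the path at ωB97M-V/def2-TZVP//B3LYP-D3(BJ)/def2-SVP in the gas phase. The method of the geometry gives a -74.6 kcal/mol reaction energy in electronic energy between the minima at the two ends of the path at B3LYP-D3(BJ)/def2-SVP in the gas phase.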